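`N#Cc1cccc(/[CH:9]=[CH:1]/[CH2:5][O:3][C:7]#[N:4])c1`

The ring in which the bonds change has six atoms: C9, C1, C5, O3, C7 and N4. All six belong to the side chain of the reactant, `[N:4]#[C:7][O:3][CH2:5]/[CH:1]=[CH:9]/c1cccc(C#N)c1`, and the easiest way to read that chain is to walk out from the benzene ring. The benzene ring carries two substituents, meta to each other: a cyano group and the chain itself. C9 is the chain carbon bonded to the benzene ring, and it is joined by a double bond, drawn trans, to C1. C9 and C1 each carry one hydrogen. C1 is bonded to the methylene carbon C5, and C5 carries O3. O3 is bonded to C7, and C7 is triple-bonded to N4, the end of the chain. So the molecule holds two cyano groups: one on the benzene ring and one on oxygen.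

In this step a new bond, N4-C9, forms at the benzylic carbon, and O3-C5 breaks. C1-C9 drops to a single bond, and C5-C1 rises to a double bond. C7-O3 rises to a double bond. N4-C7, a triple bond in the reactant, is a double bond in the product.

The product is `[CH2:5]=[CH:1][C@H:9]([N:4]=[C:7]=[O:3])c1cccc(C#N)c1`. C9 keeps its hydrogen and the benzene ring, and the cyano group stays meta on that ring. C9 now carries four different groups and is drawn as a single mirror-image form. C1 and C5 make up a vinyl group on C9, with C5 as its methylene end. N4, C7 and O3 make up an isocyanate group, attached to C9 through nitrogen.

As drawn, this reaction is a [3,3]-sigmatropic rearrangement of an allylic cyanate or thiocyanate to an isocyanate or isothiocyanate; a card of that class is counted over 46 such reactions that we have computed ourselves, each with a path that joins its two ends; all of them vary in the (E) group on the end carbon of the allyl part of the cyanate. A barrier counts from the minimum at the reactant end of the path; all energies are electronic, at ωB97M-V/def2-TZVP//B3LYP-D3(BJ)/def2-SVP in the gas phase. Eight of ten barriers of the card lie between 13.1 kcal/mol and 19.0 kcal/mol; the median is 18.0 kcal/mol. As an estimate for a member left out, the median of the others has a mean absolute error of 1.6 kcal/mol; for 76% of the members it lies within two kcal/mol. Made without this reaction, the estimate is 18.0 kcal/mol. Its calculated barrier is 18.4 kcal/mol. That lies inside the span of the card's middle eight tenths. The estimate came out 0.4 kcal/mol too low, a miss smaller than the card's mean error of 1.6 kcal/mol. At the saddle point, for N4-C9 the card's middle eight tenths run from 2.42 Å to 2.59 Å, the card's estimate is 2.49 Å, the calculated length 2.48 Å; for O3-C5 the card's middle eight tenths run from 2.03 Å to 2.10 Å, the card's estimate is 2.06 Å, the calculated length 2.08 Å. As judged by how far its bonds have changed, the saddle point is early.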